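`COC[N:5]=[N+:2]=[N-:6].C1COC([C:4]#[CH:7])O1`

The ring in which the bonds change has five atoms, N5, N2, N6, C7 and C4, and the reaction as drawn shows where each one comes from: `COC[N:5]=[N+:2]=[N-:6].C1COC([C:4]#[CH:7])O1>>COC[n:5]1[n:2][n:6][cH:7][c:4]1C1OCCO1`.

As drawn, from left to right, this step is a 1,3-dipolar cycloaddition of an azide to an alkyne.

Reading the left side: the azide chain runs N5, N2, N6, with the positive formal charge on N2 and the negative one on N6, and N5 carries the methoxymethyl group. The alkyne has C4 and C7 joined by a triple bond. C7 is the terminal carbon with its hydrogen, and C4 carries the dioxolane ring. On the right side, N5-C4 and N6-C7 are the new bonds, and the methoxymethyl group and the dioxolane ring sit on neighbouring atoms of the new ring, N5 and C4.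

Open points for later me: how high is the saddle point above the complex of the two partners? Does that height stay put as the kind of energy changes, from bare electronic energy through to free energy? And how much energy separates the two ends of the path?

The convention for these notes: energies are given in electronic energy at ωB97M-V/def2-TZVP//B3LYP-D3(BJ)/def2-SVP in the gas phase and a barrier is counted from the complex of the two partners, unless something else is named. Bare electronic energy gives a barrier that comes to 21.7 kcal/mol in electronic energy above the complex of the two partners at ωB97M-V/def2-TZVP//B3LYP-D3(BJ)/def2-SVP in the gas phase. Zero-point energy comes in next, and the step has a barrier that comes to 21.7 kcal/mol in electronic energy with zero-point energy above the complex of the two partners at ωB97M-V/def2-TZVP//B3LYP-D3(BJ)/def2-SVP in the gas phase. Enthalpy is the next stop, with a barrier that comes to 20.7 kcal/mol in enthalpy above the complex of the two partners at ωB97M-V/def2-TZVP//B3LYP-D3(BJ)/def2-SVP in the gas phase. Harmonic free energy comes after that, with a barrier that comes to 23.1 kcal/mol in free energy (harmonic, 1 atm) above the complex of the two partners at ωB97M-V/def2-TZVP//B3LYP-D3(BJ)/def2-SVP in the gas phase.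

The treatment after Grimme puts each vibration's entropy between that of a harmonic oscillator and that of a free rotor, closer to the rotor the softer the vibration, while zero-point energy and enthalpy stay harmonic. This treatment gives a barrier that comes to 22.9 kcal/mol in free energy (low modes after Grimme, 1 atm) above the complex of the two partners at ωB97M-V/def2-TZVP//B3LYP-D3(BJ)/def2-SVP in the gas phase.

Last comes the standard state. Harmonic free energy at the other standard state gives a barrier that comes to 23.1 kcal/mol in free energy (harmonic, 1 M) above the complex of the two partners at ωB97M-V/def2-TZVP//B3LYP-D3(BJ)/def2-SVP in the gas phase. Low modes after Grimme at that standard state give a barrier that comes to 22.9 kcal/mol in free energy (low modes after Grimme, 1 M) above the complex of the two partners at ωB97M-V/def2-TZVP//B3LYP-D3(BJ)/def2-SVP in the gas phase.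

Now the two ends of the path. The path ends with a -68.8 kcal/mol reaction energy in electronic energy between the minima at the two ends of the path at B3LYP-D3(BJ)/def2-SVP in the gas phase. The step has a -70.4 kcal/mol reaction energy in electronic energy between the minima at the two ends of the path at ωB97M-V/def2-TZVP//B3LYP-D3(BJ)/def2-SVP in the gas phase.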